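In `[H]/[N:1]=[CH:3]\N=C.C[C:4](C)([NH2:2])[CH3:9]>>C[C:4](C)=[CH2:9].C=N[CH:3]([NH2:1])[NH2:2]`, two bonds have to be made, N2-C3 and H9-N1, and two have to be broken, C9-H9 and C4-N2. In `[H]/[N:1]=[CH:3]\N=C`, C3 is doubly bonded to N1, which carries a hydrogen, and singly bonded to a second nitrogen, itself doubly bonded to a methylene carbon. In `C[C:4](C)([CH3:9])[NH2:2]`, C4 carries N2 and three methyl carbons, one of them C9, which bears H9. The amine nitrogen N2 has to pass from C4 to C3, and H9 has to pass from C9 to N1. C3-N1 drops to a single bond, and C4-C9 rises to a double bond. What remains on the right is `[CH2:9]=[C:4](C)C`, with its double bond between C4 and C9, and `C=N[CH:3]([NH2:1])[NH2:2]`, where C3 carries three nitrogen atoms.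

The saddle point and the minima on both sides were optimised at B3LYP-D3(BJ)/def2-SVP, and every other level is a single point on those geometries. At the saddle point, the reacting atoms N1, C3, N2, C4, C9 and H9 form a ring of six atoms. How high is the barrier at each level, and how far apart do the levels stand? Energies are given in electronic energy at B3LYP-D3(BJ)/def2-SVP in the gas phase, unless something else is named, and a barrier is counted from the separated molecules. The geometry's own level yields a barrier of 54.9 kcal/mol in electronic energy above the separated molecules at B3LYP-D3(BJ)/def2-SVP in the gas phase. A single-point calculation gives a barrier of 59.9 kcal/mol in electronic energy above the separated molecules at M06-2X/def2-TZVP//B3LYP-D3(BJ)/def2-SVP in the gas phase. The second single-point calculation gives a barrier of 60.6 kcal/mol in electronic energy above the separated molecules at ωB97M-V/def2-TZVP//B3LYP-D3(BJ)/def2-SVP in the gas phase.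

What separates the two sides of the reaction? The geometry's own level yields a reaction energy of 4.9 kcal/mol in electronic energy between the separate, relaxed molecules of the two sides at B3LYP-D3(BJ)/def2-SVP in the gas phase. The first single-point calculation comes to a reaction energy of 3.7 kcal/mol in electronic energy between the separate, relaxed molecules of the two sides at M06-2X/def2-TZVP//B3LYP-D3(BJ)/def2-SVP in the gas phase. The second comes to a reaction energy of 3.9 kcal/mol in electronic energy between the separate, relaxed molecules of the two sides at ωB97M-V/def2-TZVP//B3LYP-D3(BJ)/def2-SVP in the gas phase.

How far does each single-point barrier stand from the barrier at the geometry's own level? Set against B3LYP-D3(BJ)/def2-SVP, M06-2X/def2-TZVP//B3LYP-D3(BJ)/def2-SVP raises the barrier, counted from the separated molecules, by 5.0 kcal/mol, both in electronic energy in the gas phase. In the same terms, set against B3LYP-D3(BJ)/def2-SVP, ωB97M-V/def2-TZVP//B3LYP-D3(BJ)/def2-SVP raises the barrier, counted from the separated molecules, by 5.8 kcal/mol, both in electronic energy in the gas phase.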